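On the left of `Cl/[CH:5]=[CH:1]/[CH2:7][SiH3:2]>>Cl[C@@H:5]([SiH3:2])[CH:1]=[CH2:7]`, chlorine and one hydrogen sit on C5, one hydrogen sits on C1, and two hydrogens and a silyl group sit on C7. As drawn, from left to right, this step is a 1,3-silyl shift of an allylsilane. The reactant is an open chain of three carbons in the order C5, C1, C7, with a double bond between C5 and C1 and a single bond between C1 and C7. Chlorine on C5 and C7 on C1 stand trans across that double bond, as drawn. The silicon atom, Si2, bears three hydrogens and has C7 as its one carbon neighbour. C5, at the other end of the chain from silicon, is the carbon that holds chlorine. The step joins silicon to that carbon: Si2-C5 forms and Si2-C7 breaks. Between the carbons, C1-C5 drops to a single bond and C7-C1 rises to a double bond. The bonds to chlorine and to hydrogen are the same on both sides of the reaction: chlorine stays on C5 and each carbon keeps its hydrogens. New in the product are the silicon bond at C5 and a terminal double bond from C1 to C7. C5 now bears chlorine, hydrogen, the silyl group and C1, four different groups. The reactant has no stereocentre; C5 in the product is one, drawn in a single configuration. Both barriers are electronic energies in the gas phase, counted from the reactant at its lowest located minimum, on geometries from B3LYP-D3(BJ)/def2-SVP. From B3LYP-D3(BJ)/def2-SVP to B3LYP-D3(BJ)/def2-TZVP this step's barrier goes from 52.1 kcal/mol to 50.5 kcal/mol: by -1.6 kcal/mol. In its class, 138 steps computed alike, the same change comes to -1.3 kcal/mol in the median and to between -1.6 kcal/mol and -0.9 kcal/mol in eight of ten: this step lies at the lower edge of that span. In eight of ten or more of these steps the class's median, added to the barrier at B3LYP-D3(BJ)/def2-SVP, gave the barrier at B3LYP-D3(BJ)/def2-TZVP to within 0.4 kcal/mol: on a next step of the class computed alike allow for that much. On this step itself 52.1 kcal/mol with the median added gives 50.8 kcal/mol, 0.3 kcal/mol from the 50.5 kcal/mol at B3LYP-D3(BJ)/def2-TZVP: within that allowance; with nothing added the two barriers lie 1.6 kcal/mol apart; this step is one of the 138 steps counted.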